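The bonds to be made and broken are read from the labelled reaction `C[C:7](C)=[O+:6][O-:8].C1CC1C[SH:5]>>C[C:7](C)([O:6][OH:8])[S:5]CC1CC1`. The step drawn here, read from left to right, is an addition of the S-H bond of a single thiol molecule across a carbonyl oxide, computed in the gas phase. Two bonds form, C7-S5 and O8-H5, and one breaks, S5-H5. On the left stand two molecules. The carbonyl oxide `C[C:7](C)=[O+:6][O-:8]` is a chain of C7, O6 and O8 with O6 in the middle; O6 bears a formal positive charge, the terminal O8 a formal negative charge, and C7 carries two methyl groups and is drawn with a double bond to O6. The thiol `C1CC1C[SH:5]` has its sulfur S5 bonded to H5 and to the methylene carbon of a cyclopropylmethyl group. On the right stands one molecule, `C[C:7](C)([O:6][OH:8])[S:5]CC1CC1`, with no formal charges. Its C7 is the meeting point of the two molecules: C7-O6 drops to a single bond, and the new C7-S5 link makes S5 a sulfide sulfur that joins C7 to the cyclopropylmethyl group. H5, bonded to sulfur on the left, is bonded to O8 on the right, and O8 with O6 forms a hydroperoxy group on C7. Energies, geometries and harmonic frequencies alike come from B3LYP-D3(BJ)/def2-SVP, gas phase; a reaction energy here is the product side's energy less the reactant side's, taken between the separate, relaxed molecules of the two sides; the class is one in which two molecules become one; for the free energies every species is an ideal gas at 1 atm and 298.15 K; the entropy term is minus the temperature times the change of entropy, product side less reactant side, a plus sign for entropy lost. The electronic reaction energy of this step, -41.9 kcal/mol, becomes -24.8 kcal/mol in free energy: the correction amounts to +17.1 kcal/mol. Two molecules end as one, so free motion has turned into vibration: the entropy term alone comes to +13.3 kcal/mol; the remaining +3.8 kcal/mol of the correction comes from zero-point energy and thermal enthalpy. For the 30,148 computed steps of whatever class in which two molecules become one, the largest with 28 non-hydrogen atoms, the median of the corrections is +18.1 kcal/mol and four in five fall between +16.0 kcal/mol and +19.8 kcal/mol; a step of an unknown class can go by the rule by the count of molecules: add 18.1 kcal/mol to its electronic reaction energy, with a margin of 2.1 kcal/mol. The margin is too narrow for some kinds of joining, though, whose correction is only about 15 kcal/mol. Among 92 counted steps of this class the median correction is +17.8 kcal/mol; +17.0 kcal/mol to +19.1 kcal/mol holds four in five; the step told here stands inside that range. The class's rule gives a further step's reaction energy in free energy as its electronic reaction energy plus 17.8 kcal/mol, and its margin is 1.3 kcal/mol, and at least four in five of the counted corrections lie that near the median; such a margin covers the correction alone and says nothing of how accurate either reaction energy is. On this step, by the count of molecules alone, -41.9 kcal/mol plus 18.1 kcal/mol gives -23.8 kcal/mol, which lies 1.0 kcal/mol from the computed -24.8 kcal/mol: inside the count's margin of 2.1 kcal/mol. The class's rule, worked likewise: -41.9 kcal/mol plus 17.8 kcal/mol gives -24.1 kcal/mol, and that lies 0.7 kcal/mol from the computed -24.8 kcal/mol, inside the class's margin of 1.3 kcal/mol; here the class's rule comes nearer.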